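Notes for later: one saddle point, several numbers called "the barrier".

Start with the drawing. In `O=C1CC[N+:7](=[CH2:3])[N-:4]1` the five-membered ring holds N7, which carries the positive charge and is doubly bonded to the methylene end C3, and N4, which carries the negative charge and stands next to the ring carbonyl. In `C[C:9]#[C:6]c1cccnc1` the alkyne carbon C9 bears a methyl group and the alkyne carbon C6 bears a pyridine ring. The whole step as drawn: `O=C1CC[N+:7](=[CH2:3])[N-:4]1.C[C:9]#[C:6]c1cccnc1>>C[C:9]1=[C:6](c2cccnc2)[N:4]2C(=O)CC[N:7]2[CH2:3]1`.

As drawn, from left to right, this step is a 1,3-dipolar cycloaddition of an azomethine imine to an alkyne.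

C3-C9 forms and N4-C6 forms. C3-N7 drops to a single bond, and C9-C6 is drawn triple on the left and double on the right. The product has two five-membered rings that share a nitrogen-nitrogen bond.

How high is the barrier to this step? What becomes of that height when the kind of energy changes, and what when the level changes on the same geometries?

Here the level is ωB97M-V/def2-TZVP//B3LYP-D3(BJ)/def2-SVP in the gas phase, energies are told in electronic energy and a barrier is measured from the separated molecules, save where something else is named. The calculation gives a 10.8 kcal/mol barrier at ωB97M-V/def2-TZVP//B3LYP-D3(BJ)/def2-SVP in the gas phase, in electronic energy, above the separated molecules.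

Now one kind of energy at a time, beginning from that bare electronic value. Adding zero-point energy gives an 11.9 kcal/mol barrier at ωB97M-V/def2-TZVP//B3LYP-D3(BJ)/def2-SVP in the gas phase, in electronic energy with zero-point energy, above the separated molecules, and going from electronic energy to electronic energy with zero-point energy at B3LYP-D3(BJ)/def2-SVP in the gas phase raises the barrier, counted from the separated molecules, by 1.1 kcal/mol. Enthalpy comes next, with an 11.4 kcal/mol barrier at ωB97M-V/def2-TZVP//B3LYP-D3(BJ)/def2-SVP in the gas phase, in enthalpy, above the separated molecules, and going from electronic energy to enthalpy at B3LYP-D3(BJ)/def2-SVP in the gas phase moves the barrier, counted from the separated molecules, by 0.6 kcal/mol: the two values count as about the same. Free energy brings a 26.0 kcal/mol barrier at ωB97M-V/def2-TZVP//B3LYP-D3(BJ)/def2-SVP in the gas phase, in free energy (harmonic, 1 atm), above the separated molecules, and going from electronic energy to free energy (harmonic, 1 atm) at B3LYP-D3(BJ)/def2-SVP in the gas phase raises the barrier, counted from the separated molecules, by 15.2 kcal/mol.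

The treatment of low modes after Grimme gives each vibration an entropy between that of a harmonic oscillator and that of a free rotor, closer to the rotor the softer the vibration, while zero-point energy and enthalpy stay harmonic. This treatment yields a 26.1 kcal/mol barrier at ωB97M-V/def2-TZVP//B3LYP-D3(BJ)/def2-SVP in the gas phase, in free energy (low modes after Grimme, 1 atm), above the separated molecules, and going from electronic energy to free energy (low modes after Grimme, 1 atm) at B3LYP-D3(BJ)/def2-SVP in the gas phase raises the barrier, counted from the separated molecules, by 15.3 kcal/mol.

The standard state is the remaining switch. Harmonic free energy on that footing comes to a 24.1 kcal/mol barrier at ωB97M-V/def2-TZVP//B3LYP-D3(BJ)/def2-SVP in the gas phase, in free energy (harmonic, 1 M), above the separated molecules, and going from electronic energy to free energy (harmonic, 1 M) at B3LYP-D3(BJ)/def2-SVP in the gas phase raises the barrier, counted from the separated molecules, by 13.3 kcal/mol. With the low modes treated as above, the value is a 24.2 kcal/mol barrier at ωB97M-V/def2-TZVP//B3LYP-D3(BJ)/def2-SVP in the gas phase, in free energy (low modes after Grimme, 1 M), above the separated molecules, and going from electronic energy to free energy (low modes after Grimme, 1 M) at B3LYP-D3(BJ)/def2-SVP in the gas phase raises the barrier, counted from the separated molecules, by 13.4 kcal/mol.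

Back to electronic energy, now with the geometries held and the level swapped. Side by side, the barrier in electronic energy above the separated molecules in the gas phase, always with the saddle point and the minima on both sides as optimised at B3LYP-D3(BJ)/def2-SVP, comes to 5.3 kcal/mol at B3LYP-D3(BJ)/def2-SVP, 4.5 kcal/mol at B3LYP-D3(BJ)/6-31G(d), 8.2 kcal/mol at M06-2X/6-31G(d), 4.4 kcal/mol at PBE0-D3(BJ)/def2-SVP and 10.8 kcal/mol at ωB97M-V/def2-TZVP. Each shift is worth noting against the level of the geometry. Swapping the basis set alone, going from B3LYP-D3(BJ)/def2-SVP to B3LYP-D3(BJ)/6-31G(d)//B3LYP-D3(BJ)/def2-SVP, in electronic energy in the gas phase, moves the barrier, counted from the separated molecules, by 0.8 kcal/mol: the two values count as about the same. Changing functional and basis set, going from B3LYP-D3(BJ)/def2-SVP to M06-2X/6-31G(d)//B3LYP-D3(BJ)/def2-SVP, in electronic energy in the gas phase, raises the barrier, counted from the separated molecules, by 2.9 kcal/mol. Changing the functional alone, going from B3LYP-D3(BJ)/def2-SVP to PBE0-D3(BJ)/def2-SVP//B3LYP-D3(BJ)/def2-SVP, in electronic energy in the gas phase, moves the barrier, counted from the separated molecules, by 0.9 kcal/mol: the two values count as about the same.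

Where does the step lead?

The step has a -47.6 kcal/mol reaction energy at ωB97M-V/def2-TZVP//B3LYP-D3(BJ)/def2-SVP in the gas phase, in electronic energy, between the minima at the two ends of the path.

The calculation also assigns it a -46.9 kcal/mol reaction energy at B3LYP-D3(BJ)/def2-SVP in the gas phase, in electronic energy, between the minima at the two ends of the path.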